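A: How high is the barrier for this molecule?

B: Let us read the drawing before we answer that. `n12[n:2][c:11]([c:7](-[c:3]3[cH:8]cnc4[c:10]3[cH:5]ccc4F)[c:4]2[CH2:1]CC1)-[c:9]1nc(cc[cH:6]1)C`

A: A pyrazole ring sits at the centre. Through C7-C3 it carries a quinoline, and a fluorine sits on the benzene half of that quinoline. Through C9-C11 it carries a pyridine ring with a methyl group on the carbon at the far side of the ring nitrogen. A saturated five-membered ring shares the bond between C4 and the pyrazole nitrogen.

B: No bond forms or breaks: this is the passage of two joined aromatic rings through one plane.

A: Where do the structures and numbers come from?

B: Both geometries and energies stem from the neural network potential OrbMol v2.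

A: Which atoms flank the axis?

B: Next to the axis, C11 bears an aryl ring, C4 belongs to a fused ring, C10 belongs to a fused ring and C8 bears a hydrogen.

A: Which of those atoms meet during the turn?

B: In the flat form C11 lines up with C8, and C4 with C10.

A: Was the other way through followed as well?

B: A second flat form, C11 beside C10, was left out.

A: Does anything travel along with the quinoline?

B: The group joined through C9-C11 turns as well.

A: How twisted are the two rings at each of the three points?

B: The twist about C7-C3 reads 8° in the transition structure, against about 65° before the turn and about 55° after the turn. At the saddle point the dihedral angle C11-C7-C3-C10 comes to 169°.

A: How tight do the two passing pairs get?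

B: At the transition state, where C11 meets C8, C9···H8 is down to 2.21 Å. Where C4 passes C10, the nearest approach is H1···H5 at 1.91 Å.

A: Do the axis bond and the angle at C3 give way?

B: C7-C3 comes to 1.49 Å at the transition state, against 1.48 Å before the turn and 1.47 Å after the turn. The angle C7-C3-C8 goes from 121° before the turn to 119° at the transition state and to 121° after the turn.

A: What did that model learn from?

B: The potential was built to copy ωB97M-V/def2-TZVPD.

A: Back to the opening question, then. How high is it?

B: Counting starts at the starting form, in gas-phase electronic energy. The turn passes through a saddle point 14.7 kcal/mol above the start. The path started from a single starting conformer.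

A: And where does the turn end?

B: The second minimum sits 2.7 kcal/mol above the first, and from there the molecule faces a return barrier of 12.0 kcal/mol.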